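`C[C@@H]1C[C@:3]2(C)[N:9]=[N:5][C@H:8]1[N:6]=[N:1]2>>C[C@@H]1C[C:3](C)=[N:9][N:5]=[CH:8]1.[N:6]#[N:1]`

`C[C@@:3]12C[C@@H](C(=O)C(F)(F)F)[C@@H:8]([N:5]=[N:9]1)[N:6]=[N:1]2>>C[C:3]1=[N:9][N:5]=[CH:8][C@H](C(=O)C(F)(F)F)C1.[N:6]#[N:1]`

Taken from left to right as drawn, each of the two reactions is a retro-Diels-Alder loss of dinitrogen from the bridged adduct of an azine and an alkene or allene.

The single change between the two structures is one group: a methyl group in the methyl member, a trifluoroacetyl group in the trifluoroacetyl member. On the left-hand side of each reaction stands one bridged bicyclic molecule with eight ring atoms. Its bridgeheads are C3 and C8, joined by three bridges: N9 and N5, N1 and N6, and a two-carbon bridge made of a methylene carbon and the carbon that bears the changed group. On the right-hand side stand two molecules: dinitrogen and a six-membered ring with two adjacent ring nitrogens. That ring runs through C3, N9, N5, C8 and the two carbons of the former two-carbon bridge, and the dinitrogen consists of N1 and N6. In both members, C3-N1 and N6-C8 are gone from the right-hand side. C3-N9 rises to a double bond, and C8-N5 rises to a double bond. N5-N9 drops to a single bond. N1-N6 rises to a triple bond. The changed group sits on the ring carbon bonded directly to C8, on both sides of each reaction. That ring carbon is linked to C3 through the methylene carbon, and none of its own bonds changes in the drawing.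

Reactants and products keep the structures optimised at B3LYP-D3(BJ)/def2-SVP, where their harmonic frequencies are computed as well; only the kind of energy changes; level and medium stay B3LYP-D3(BJ)/def2-SVP and the gas phase; for both members the reaction energy is taken between the separate, relaxed molecules of the two sides, right-hand side less left-hand side; a difference of 1.0 kcal/mol or less is too close to call; above that, the lower reaction energy is the more negative or less positive one; in the zero-point-corrected energy each molecule's electronic energy is raised by the zero-point energy of its harmonic vibrations. Taken in electronic energy, the reaction energy is -32.2 kcal/mol in the methyl member's case and -34.0 kcal/mol in the trifluoroacetyl member's; the difference comes to 1.8 kcal/mol, and the lower value belongs to the trifluoroacetyl member. The reaction energies in the zero-point-corrected energy are -36.4 kcal/mol (the methyl member) and -38.0 kcal/mol (the trifluoroacetyl member); the difference comes to 1.6 kcal/mol, and the lower value belongs to the trifluoroacetyl member. Run the trifluoroacetyl member's reaction forwards and the methyl member's backwards, on paper: the energy of that exchange is the trifluoroacetyl member's reaction energy less the methyl member's. As the kind of energy changes, the methyl member's reaction energy shifts by -4.2 kcal/mol, the trifluoroacetyl member's by -4.0 kcal/mol; the difference reads -1.8 kcal/mol in electronic energy and -1.6 kcal/mol in the zero-point-corrected energy and so changes by 0.2 kcal/mol. In this class, where 416 pairs of 385 reactions are counted, one reaction energy shifts by 4.1 kcal/mol and a pair's difference by 0.1 kcal/mol (median sizes); in eight pairs out of ten the difference changes by 0.2 kcal/mol at most; a lower member is named in electronic energy in 191 pairs; in the zero-point-corrected energy that member stays lower in 183, gives way in none, and the call is too close in 8; the pairs counted for the class include this pair. In the case of one more pair from this class, the difference in the zero-point-corrected energy can be put equal to the one in electronic energy, a rule that is off by 0.2 kcal/mol or less eight times out of ten; of the 191 ranked pairs the ranking survives in 183; for a single reaction energy the median shift is 4.1 kcal/mol: at least twice a difference's 0.1 kcal/mol; what is measured is the change of the kind of energy, not the error of the harmonic treatment. Carried over unchanged, this pair's difference would be off by 0.2 kcal/mol, within the 0.2 kcal/mol allowed; the trifluoroacetyl member stays the lower member, in electronic energy and in the zero-point-corrected energy.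

How often such an estimate holds was counted on some computed cases of the class; for further cases it may hold less often.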